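Which bonds change when this rhodium complex passes a hydrogen to its alkene? Look at the step: `[RhH2+:4]<-1<-2(<-[P:5](c3c([P:6]2(C)C)cccc3)(C)C)(<-[OH]C)<-[CH2:2]=[CH:3]1C[C@@H](Nc1c(cc(F)cc1)F)c1ccc(cc1F)F>>[RhH+:4]<-1([C@H:3]([CH3:2])C[C@H](c2ccc(F)cc2F)Nc2c(cc(cc2)F)F)(<-[P:6](C)(C)c2c(cccc2)[P:5]1(C)C)<-[OH]C`. C2-H4 forms, and Rh4-H4 and Rh4-C2 pass into an agostic contact. What happens here is a hydride shift from a cationic rhodium dihydride to the end carbon of a bound alkene. The whole is a singly charged cation, treated without a counterion. Both energies and geometries were produced by OrbMol v2, a neural network potential. On the metal sit another hydride beside H4 and the alkene, held side-on through C2 and C3, whose chain carries an amine and fluorinated aryl rings. At the start Rh4 holds bis(dimethylphosphino)benzene and methanol. At the start the alkene is already lined up with the bond from Rh4 to H4.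

The forecaster was given a note on the starting form, the drawing and the kind of step, and no number. It took Rh4 for an electron-poor cationic centre and judged that H4 needed little reorganisation, that the diphosphine with its methyl groups and rigid backbone donated strongly without crowding the site, and that the weakly held methanol stayed on and helped support the forming alkyl. One phosphorus, it supposed, faced a hydride or the alkene and weakened the bond opposite. It saw a cost in C3 tightening onto the metal as a secondary alkyl and in the chain swinging away, yet that chain sat a carbon away from the reacting centre and promised only mild strain. An electron-poor alkene on a cation seemed primed for hydride transfer, and such insertions ranked among the easiest steps of a hydrogenation cycle. It therefore settled on a small barrier and an early-to-middle saddle point, with the hydride in flight keeping much of its bond to Rh4.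

Now for what the calculation found. Follow H4 first. Rh4-H4 passes from 1.58 Å through 1.63 Å in the transition structure to 1.85 Å. For Rh4-H4 at the transition state the forecast stood at 1.67 Å, 0.04 Å too long. Next, watch the carbons. Rh4-C2 reads 2.25 Å in the transition state, against 2.27 Å in the reactant form and 2.32 Å in the product form. Rh4-C3 goes from 2.15 Å at the saddle point to 2.06 Å in the product form. C3-C2 goes from 1.37 Å through 1.42 Å in the transition structure to 1.49 Å. The phosphines answer as well. At the saddle point Rh4-P5 reads 2.31 Å; it is 2.35 Å in the reactant form and 2.22 Å in the product form. Rh4-P6 moves from 2.25 Å in the reactant form to 2.30 Å in the transition state and to 2.35 Å in the product form. Then look at the new bond at the end of the path. C2-H4 is 1.19 Å in the product form. At the end H4 and C2 are held by Rh4 in an agostic contact that is not drawn. No length is given for C2-H4 at the saddle, where the method is less certain.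

Turn now to the energies. OrbMol v2 aims to copy ωB97M-V/def2-TZVPD, and a small network trained at that level on similar steps corrected the electronic energies. Zero-point energy is missing from the electronic energies, and a hydrogen moves in this step. The measure is gas-phase electronic energy, from the first minimum. The step climbs over an activation barrier of 5.2 kcal/mol. A single initial conformer underlies the barrier. The guess of 6.0 kcal/mol for the barrier came out 0.8 kcal/mol too high. End minus start comes to -0.2 kcal/mol, and the two count as level. One arrangement of the ligands was computed. Just this step of the cycle was calculated.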